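Look at this reaction with me: `c1c(ccc2n([C@@H](C(=O)NCC(C)C)c3ccc(cc3)Cl)[c:6]([nH:3]c21)=[O:9])Cl.[OH2:4]>>CC(C)CNC(=O)[C@@H](c1ccc(cc1)Cl)n1[c:6]([OH:9])[n:3]c2c1ccc(c2)Cl.[OH2:4]`. Straight away the forecaster pictured one water bridging N3-H3 and O9, and it reasoned that the water would take one proton and hand on another. In kind, the step is a proton shift from a nitrogen to the oxygen of the carbonyl group beside it, with water carrying the proton. The forecaster was shown the structures, the changing bonds, the method and what was asked, and no number.

What can you read off the drawing yourself? In the substrate N3 bears H3, and O9 is the carbonyl oxygen on C6. In the product O9 bears the former H4, N3 bears no hydrogen, and the former H3 sits on O4 of the water. The bonds N3-H3 and H4-O4 break; O9-H4 and H3-O4 form.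

How high should the barrier be? The forecaster reasoned that the bridge should bring the barrier far below that of an unassisted transfer. It argued that in the gas phase nothing should stabilise the charge separation in the transition state, so a real barrier should remain.

And what should the transition state look like? The forecaster reasoned that both ring nitrogens donate into the carbonyl, which should make O9 fairly basic. It reasoned that the same donation should favour the carbonyl form, so the hydroxy form should lie uphill. The forecaster concluded that the transition state should be late and asynchronous. It expected O9 to pull H4 from the water ahead of the full release of H3. It expected H4 to stand closer to O9 than to O4, with H4-O4 stretched.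

Now to the calculation. The neural network potential OrbMol v2 produced the energies and geometries. The potential was fitted to ωB97M-V/def2-TZVPD. A small network trained on similar steps at the potential's target DFT level corrected the electronic energies. Counting starts at the two partners' complex, with gas-phase electronic energy.

How high does the barrier lie? The calculation arrives at a barrier that comes to 21.1 kcal/mol; the blind guess of 25.0 kcal/mol for the barrier lies 3.9 kcal/mol over the calculated value. And the two sides against each other? Here you have an 11.3 kcal/mol reaction energy from the first minimum to the last, the products staying together as one complex. The barrier counts from a single arrangement and conformer of the partners, and a lower one is not ruled out.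

Now the geometry. Bond orders are Wiberg values, computed with GFN2-xTB. Begin on the nitrogen side: you find N3-H3 at 1.01 Å at the reactant end, and the transition state has N3-H3 of length 1.38 Å in the transition structure. For H3 on the water oxygen, the transition state has H3-O4 measuring 1.14 Å in the transition state, and the product has H3-O4 measuring 0.98 Å at the path's product end. The saddle point carries a bond order of 0.31 for N3-H3 at the saddle point, beside a bond order of 0.55 for H3-O4.

What of the ring? Around C6 you read a bond order of 1.35 for C6-N3 and a bond order of 1.29 for C6-O9.

Now H4. On the O9 side the product has O9-H4 of length 1.00 Å at the product end of the path. The transition state carries a bond order of 0.35 for O9-H4 at the saddle and O9-H4 at 1.28 Å in the transition structure. The forecast of 1.16 Å for O9-H4 is 0.12 Å shorter than the calculated value.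

And on the water side of H4? The reactant has H4-O4 at 0.97 Å at the start of the path. The saddle point carries a bond order of 0.49 for H4-O4 at the transition state and H4-O4 at 1.17 Å at the transition state. The guess of 1.28 Å for H4-O4 is 0.11 Å longer than the calculated value. The expectation that H4 would stand closer to O9 than to O4 did not hold. Nor did the expected order of the transfers: at the saddle point H3 is further along than H4. Electronic energies hold no zero-point energy, and a hydrogen moves in this step. Not drawn is a hydrogen bond at all three points, from a hydrogen on nitrogen that stays on its atom to O9.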